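The isocyanide `[C-:2]#[N+:4]CC#N` ends in C2, which carries the formal negative charge and is bonded to N4 alone. N4 carries the formal positive charge, and a methylene group links it to a cyano group. The second molecule, `Cl[c:6]1[n:3][n:11][c:8](Cl)[n:1][n:9]1`, is a six-membered ring of four nitrogens and two carbons. Its two carbons are C6 and C8, and each bears a chlorine. C6 has N3 and N9 as ring neighbours, C8 has N1 and N11, and these nitrogens pair up as N3-N11 and N1-N9, which link C6 to C8 along the two sides of the ring.

The reaction as drawn is `N#CC[N+:4]#[C-:2].Cl[c:6]1[n:3][n:11][c:8](Cl)[n:1][n:9]1>>N#CC[N:4]=[C:2]1[C@@:6]2(Cl)[N:3]=[N:11][C@:8]1(Cl)[N:1]=[N:9]2`. As drawn, from left to right, this step is a [4+1] cycloaddition of an isocyanide to a 1,2,4,5-tetrazine.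

Both C2-C6 and C2-C8 form, so C2 ends up bonded to both ring carbons, and each of these keeps its chlorine. Drawn this way, C6 and C8 each carry four bonds to four different atoms: a chlorine, C2 and two ring nitrogens. In the product as drawn, N3-N11 and N1-N9 are double bonds, C6 and C8 are joined to their ring nitrogens by single bonds, and C2 and N4 share a double bond. The cyano group and its methylene stay as drawn.

Three things stay open from the drawing alone: how high the path climbs, where on it the transition state lies, and how the energies of its two ends compare. The level is B3LYP-D3(BJ)/def2-SVP in the gas phase, the energies are given in electronic energy and a barrier is counted from the complex of the two partners, unless something else is named. Bond orders are Wiberg bond orders in the IAO basis and charges are IAO charges.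

How far does C2 stand from C6 and from C8 at the start of the stretch in which these bonds change? 1% into the stretch of the path in which the bonds change, the electronic energy at B3LYP-D3(BJ)/def2-SVP in the gas phase stands at 6.7 kcal/mol above the complex of the two partners; C2-C6 is 2.57 Å long (bond order 0.05), C2-C8 is 2.60 Å long (0.05).

How high does the path climb? The climb comes out as a barrier of 18.9 kcal/mol above the complex of the two partners, in electronic energy at B3LYP-D3(BJ)/def2-SVP in the gas phase. Beside it stands a barrier of 21.4 kcal/mol above the complex of the two partners, in electronic energy at ωB97M-V/def2-TZVP//B3LYP-D3(BJ)/def2-SVP in the gas phase.

Where does the transition state lie? The transition state is reached at 40% of the stretch of the path in which the bonds change.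

How far have the bond changes come there? Judged by how far the bond changes have come at the transition state, 43% on average (under 40% early, over 60% late), the transition state is central; the per cent of the stretch says where it lies on the way, which is another measure. Along the path the bonds change in one stage.

Back to C2-C6 and C2-C8, now toward the close of the stretch. 98% into the stretch of the path in which the bonds change, the electronic energy at B3LYP-D3(BJ)/def2-SVP in the gas phase stands at 4.5 kcal/mol above the complex of the two partners; C2-C6 is 1.59 Å long (bond order 0.81), C2-C8 is 1.60 Å long (0.81). From the point at 98% of that stretch the energy has 4.8 kcal/mol yet to fall to the minimum at the product end of the path. The step has a -0.3 kcal/mol reaction energy between the minima at the two ends of the path, in electronic energy at B3LYP-D3(BJ)/def2-SVP in the gas phase.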